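The bonds to be made and broken can be read from `COc1ccccc1[C:1]1=[CH:7][CH:2]=[CH:9][C@H:4]1[SiH3:8]>>COc1ccccc1[C:1]1=[CH:4][C@H:9]([SiH3:8])[CH:2]=[CH:7]1`: Si8-C9 forms and Si8-C4 breaks. Both are bonds of the silyl group, whose silicon atom Si8 carries three hydrogens and changes its carbon partner in this step. The ring of the reactant, `COc1ccccc1[C:1]1=[CH:7][CH:2]=[CH:9][C@H:4]1[SiH3:8]`, has five carbons, read round as C1, C7, C2, C9, C4 and back to C1. It is a cyclopentadiene. Its two double bonds are C7-C1 and C9-C2, joined through the single bond C2-C7, and C4 is the one saturated ring carbon, bearing a hydrogen and the silyl group. C1 bears the aryl substituent, a benzene ring with a methoxy group on the position next to the point of attachment. None of the atoms of that substituent is labelled, and none of its bonds changes as drawn. C4 and C9 are direct neighbours in the ring, so the silyl group passes to the adjacent carbon. The remaining changes are bookkeeping of the ring bonds. With Si8 gone from C4, that carbon needs a new double bond, and C4-C1 rises to a double bond. C1 can carry only one double bond in the ring, so C7-C1 drops to a single bond. At the other end of the diene, C9 takes up Si8, so C9-C2 drops to a single bond. C2 and C7 are then each left with a free valence, and C2-C7 rises to a double bond. The product, `COc1ccccc1[C:1]1=[CH:4][C@H:9]([SiH3:8])[CH:2]=[CH:7]1`, is again a cyclopentadiene: its double bonds are C4-C1 and C2-C7, C9 is the saturated carbon with a hydrogen and the silyl group, and C1 still bears the aryl substituent. Both sides of the arrow hold one carbon-silicon bond and two ring double bonds, so the step is an isomerisation.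

Energies are electronic, at B3LYP-D3(BJ)/def2-SVP; the barrier is counted from the minimum at the reactant end of the path; each number in a solvent rests on single points at the gas-phase geometries and is set against the gas phase; 0.5 kcal/mol or less counts as about the same. For this step the calculation finds a barrier of 14.6 kcal/mol in the gas phase. With the conductor-like model, acetonitrile lowers the barrier by 0.1 kcal/mol; toluene leaves it unchanged to the tenth of a kcal/mol: both count as about the same as in the gas phase. With SMD, acetonitrile lowers the barrier by 0.2 kcal/mol; toluene lowers it by 0.1 kcal/mol: both count as about the same as in the gas phase. For each solvent the two continuum models, the conductor-like one and SMD, give barriers within 0.5 kcal/mol of each other. The charges are IAO charges. The labelled atoms are the ring carbons C1, C2, C4, C7 and C9 and the silicon atom Si8: at them Si8-C9 forms, Si8-C4 breaks, C4-C1 and C2-C7 rise to double bonds, and C9-C2 and C7-C1 drop to single bonds. The labelled atoms bear about as much charge, whatever its sign, at the transition state as at the reactant end of the path. Of every 100 steps computed alike whose labelled atoms bear about as much charge, signs aside, at the transition state, acetonitrile in the conductor-like model lowers the barrier in 46, leaves it about the same in 36 and raises it in 18: this step is one of the 36 with about the same barrier; in SMD acetonitrile leaves this step's barrier about the same.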